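In `FC(F)C/[C:7](=[O+:9]/[O-:4])[CH2:2]C(F)F>>FC(F)C/[C:7]([O:9][OH:4])=[CH:2]/C(F)F`, H2-O4 forms. In the same step, H2-C2 breaks. As drawn, from left to right, this step is a 1,4-shift of a hydrogen from the syn alkyl group of a carbonyl oxide to its end oxygen.

I read the two ends the way I read any scheme, starting with what is on the reacting atoms. The reactant, `[O-:4][O+:9]=[C:7](CC(F)F)[CH2:2]C(F)F`, is a carbonyl oxide. C7 is the carbonyl carbon, doubly bonded to O9, and O9 carries the formal positive charge. O4 is bonded to O9 and carries the formal negative charge. C7 also bears two alkyl arms, and these are drawn alike: each is a methylene group capped by a difluoromethyl group. One of the two methylene carbons is C2, and H2 is one of its two hydrogens. The difluoromethyl group stands directly on C2, so the fluorines sit on the neighbouring carbon and none stands on a reacting atom. The other arm carries no labelled atom and stays on C7 as drawn.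

Now the account of the step. H2 leaves C2 and ends up on O4. In the same step, C2-C7 rises to a double bond and C7-O9 drops to a single bond. The product, `[OH:4][O:9]/[C:7](=[CH:2]\C(F)F)CC(F)F`, therefore has a hydroperoxy group on an alkene carbon: C7 is singly bonded to O9, O9 to O4, and O4 to the former H2. C2 is now an alkene carbon that keeps one hydrogen and its difluoromethyl group. C7 keeps its untouched arm. The formal charges on O9 and O4 are gone, and the product is drawn neutral.

The bookkeeping closes. Reactant and product are isomers, and nothing enters or leaves. The chain of C2, C7, O9 and O4 stays joined in that order at both ends, and H2 is the one atom that changes partner.

Counted from the minimum at the reactant end of the path, the energies are electronic, at B3LYP-D3(BJ)/def2-SVP in the gas phase; how far a bond has come is measured by the share made of its change in Wiberg bond order from end to end of the path. The barrier comes to 18.2 kcal/mol, the reaction energy to -15.8 kcal/mol. The saddle point has H2-O4 at 1.32 Å (bond order 0.41) and H2-C2 at 1.38 Å (bond order 0.46). 48%: so far, on the mean, the two forming and breaking bonds have come at the saddle point; over 54 steps of the class, computed alike, the median is 44%, and the middle eight tenths run from 42% to 48%: this step lies at the upper edge of that span, within a point of its end. Halved at the median of their reaction energies, -17.3 kcal/mol, these steps show a median of 43% at the saddle points of the more downhill half and of 46% in the other half: 3 points apart, the more downhill half the less far along, but step by step the tie is weak (a correlation of +0.27 between reaction energy and progress; under +0.50): in this class the two halves do not part clearly; this step is of the less downhill half. Taken class by class, 167 classes computed alike: the classes' saddle points lie at a median of 26% in the third with the most downhill median reaction energies (-107.9 kcal/mol to -35.0 kcal/mol), 39% in the middle third, 51% in the third at the uphill end (-7.8 kcal/mol to +38.4 kcal/mol); this step's class, at -17.3 kcal/mol, belongs to the middle third; for related steps textbooks know this direction, the more downhill the earlier the saddle point, as the Hammond postulate. On a next step of this step's class allow for 4 points to either side of the class's median: eight of ten or more of its steps lie within that.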